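`CC(C)[N:9]=[N+:7]=[N-:8].C[C:4](C)=[CH:3][N+](=O)[O-]`

Notes to self on this azide and alkene pair. The isopropyl group sits on N9 of the azide, and N8 at the other end of the azide carries no substituent at all. On the alkene, C3 has the nitro group and one hydrogen, while C4 has two methyl groups and no hydrogen. As drawn, with labels on the reacting atoms: `CC(C)[N:9]=[N+:7]=[N-:8].C[C:4](C)=[CH:3][N+](=O)[O-]>>CC(C)[N:9]1[N:7]=[N:8][C:4](C)(C)[C@H:3]1[N+](=O)[O-]`.

The step drawn here, read from left to right, is a 1,3-dipolar cycloaddition of an azide to an alkene.

Reading the two sides against each other, two bonds form: N9-C3 and N8-C4. So the azide nitrogen with the isopropyl group ends up bonded to the carbon with the nitro group, and the unsubstituted nitrogen N8 ends up bonded to the carbon with the two methyl groups. C3-C4 drops to a single bond. N9-N7 drops to a single bond as well. The formal plus on N7 and the formal minus on N8 are gone on the right-hand side, and the nitro group keeps its own pair of charges. The product as drawn holds a five-membered ring. Going round it: N9, N7, N8, C4, C3, and back to N9. C3 is a stereocentre there, with its hydrogen, the nitro group, N9 and C4 around it. C4 keeps both methyl groups.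

Now the path, which needs its conventions. Here the level is B3LYP-D3(BJ)/def2-SVP in the gas phase, energies are told in electronic energy and a barrier is measured from the complex of the two partners, save where something else is named. For the bonds, by bond order is meant the Wiberg bond order in the IAO basis, by charge the IAO charge.

The atoms to watch are N9 and C3 on one side, N8 and C4 on the other. 1% into the stretch of the path in which the bonds change, the electronic energy at B3LYP-D3(BJ)/def2-SVP in the gas phase stands at 9.9 kcal/mol above the complex of the two partners; N9-C3 is 2.51 Å long (bond order 0.05), N8-C4 is 2.56 Å long (0.06).

Where does the transition state lie? The transition state lies at 46% of the stretch of the path in which the bonds change. How high does it stand? The calculation gives a barrier of 22.3 kcal/mol at B3LYP-D3(BJ)/def2-SVP in the gas phase, in electronic energy, above the complex of the two partners. Next to it stands a barrier of 25.6 kcal/mol at ωB97M-V/def2-TZVP//B3LYP-D3(BJ)/def2-SVP in the gas phase, in electronic energy, above the complex of the two partners. Early or late, judged by N9-C3 and N8-C4? Early or late is judged here by the bond orders: on average the two forming bonds have come 39% of their way at the transition state (early under 40%, late over 60%), which makes it early; the place on the way, in per cent of the stretch, is a second measure. The path runs in one stage.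

Back to N9-C3 and N8-C4, the two new bonds. 100% into the stretch of the path in which the bonds change, the electronic energy at B3LYP-D3(BJ)/def2-SVP in the gas phase stands at 8.3 kcal/mol below the complex of the two partners; N9-C3 is 1.51 Å long (bond order 0.96), N8-C4 is 1.51 Å long (0.94). The path goes on beyond the point at 100% of that stretch: the energy there is still 12.1 kcal/mol above the minimum at the product end of the path. The step comes with a -20.4 kcal/mol reaction energy at B3LYP-D3(BJ)/def2-SVP in the gas phase, in electronic energy, between the minima at the two ends of the path.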